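`C[CH:4]=[N+:5]=[N-:8].C[C:6](C)=[CH:2]C1CCC1`

Five atoms make up the ring in which the bonds change: C4, N5, N8, C2 and C6. A sceptic begins with the drawing and takes nothing else on trust: `C[CH:4]=[N+:5]=[N-:8].C[C:6](C)=[CH:2]C1CCC1>>C[C@H:4]1[N:5]=[N:8][C@H:2](C2CCC2)[C:6]1(C)C`. As drawn, from left to right, this step is a 1,3-dipolar cycloaddition of a diazo compound to an alkene.

What does the drawing itself allow us to say? C4 carries a methyl group and one hydrogen and is bonded to N5. N5 bears a formal plus charge, and N8, the terminal nitrogen, bears a formal minus charge. On the other partner, C6 carries two methyl groups, and C2 carries one hydrogen and the cyclobutyl ring. Two bonds form: C4-C6 and N8-C2. The drawing pairs C4 with C6 and N8 with C2, so the carbon with the two methyl groups ends up bonded to carbon, and the carbon with the cyclobutyl ring ends up bonded to nitrogen. C4-N5 drops to a single bond, and C6-C2 drops to a single bond. In the drawn product the formal charges are gone, N5 and N8 are joined by a double bond, and the cyclobutyl ring stays on C2 outside the new ring.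

Beyond this the drawing is silent, and no number deserves belief until its basis is stated. Energies are given in electronic energy at B3LYP-D3(BJ)/def2-SVP in the gas phase and a barrier is counted from the complex of the two partners, unless something else is named. The bond orders are of Wiberg's kind, in the IAO basis.

How far apart do C4 and C6 stand, and N8 and C2, at the near end of the stretch, and at what energy? Once 4% of the stretch of the path in which the bonds change lies behind, the electronic energy at B3LYP-D3(BJ)/def2-SVP in the gas phase has come to 11.1 kcal/mol above the complex of the two partners; C4-C6 measures 2.67 Å (bond order 0.06), N8-C2 measures 2.56 Å (0.06).

Where along the forming of C4-C6 and N8-C2 does the transition state lie? The transition state comes at 37% of the stretch of the path in which the bonds change.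

What do C4-C6 and N8-C2 measure at that place? Once 37% of the stretch of the path in which the bonds change lies behind, the electronic energy at B3LYP-D3(BJ)/def2-SVP in the gas phase has come to 19.3 kcal/mol above the complex of the two partners; C4-C6 measures 2.29 Å (bond order 0.33), N8-C2 measures 2.27 Å (0.30).

How high is this transition state, and does one level of theory suffice to say so? The calculation puts the climb at a 19.3 kcal/mol barrier above the complex of the two partners, in electronic energy at B3LYP-D3(BJ)/def2-SVP in the gas phase. Beside it stands a 21.7 kcal/mol barrier above the complex of the two partners, in electronic energy at ωB97M-V/def2-TZVP//B3LYP-D3(BJ)/def2-SVP in the gas phase.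

Judged by C4-C6 and N8-C2 themselves, is this transition state early or late? Early or late is judged here by the bond orders: on average the two forming bonds have come 33% of their way at the transition state (early under 40%, late over 60%), which makes it early; the place on the way, in per cent of the stretch, is a second measure. The path runs in one stage.

What do C4-C6 and N8-C2 measure at the far end of the stretch, and at what energy? Once 99% of the stretch of the path in which the bonds change lies behind, the electronic energy at B3LYP-D3(BJ)/def2-SVP in the gas phase has come to 18.5 kcal/mol below the complex of the two partners; C4-C6 measures 1.63 Å (bond order 0.93), N8-C2 measures 1.65 Å (0.89). The point at 99% of that stretch is not the path's end: its energy stands 9.1 kcal/mol above the minimum at the product end of the path. The calculation gives a -27.6 kcal/mol reaction energy between the minima at the two ends of the path, in electronic energy at B3LYP-D3(BJ)/def2-SVP in the gas phase. This step's reaction energy is better taken from ωB97M-V/def2-TZVP, which on the same geometries gives -36.3 kcal/mol.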